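The azide `CS(=O)(=O)[N:7]=[N+:2]=[N-:9]` carries a methylsulfonyl group on its end nitrogen N7, and N2 stands between N7 and the other end nitrogen, N9. In the alkyne `C[C:5]#[C:1]c1ccoc1`, C5 bears a methyl group and C1 bears a furan ring, joined through its third position.

Written as a whole, the step is `CS(=O)(=O)[N:7]=[N+:2]=[N-:9].C[C:5]#[C:1]c1ccoc1>>CS(=O)(=O)[n:7]1[n:2][n:9][c:1](-c2ccoc2)[c:5]1C`. As drawn, from left to right, this step is a 1,3-dipolar cycloaddition of an azide to an alkyne.

Two bonds form, N7-C5 and N9-C1. The nitrogen with the methylsulfonyl group thus ends up on the carbon with the methyl group, and N9 ends up on the carbon with the furan ring. The product has a ring of five atoms. In the drawing, the furan ring, the methyl group and the methylsulfonyl group come through unchanged; the azide chain and the carbon-carbon triple bond are what alter.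

At which level was this step located? The saddle point and the minima on both sides were optimised at B3LYP-D3(BJ)/def2-SVP. Two further levels are single points on those geometries: B3LYP/def2-SVP and M06-2X/6-311+G(d,p). What does going to each of them do to the barrier? How high does the barrier then stand at each level?

Here the level is B3LYP-D3(BJ)/def2-SVP in the gas phase, energies are told in electronic energy and a barrier is measured from the separated molecules, save where something else is named.

Begin with the level that shares its basis set with the geometry's own level. With B3LYP-D3(BJ)/def2-SVP as the reference, B3LYP/def2-SVP//B3LYP-D3(BJ)/def2-SVP gives a barrier, counted from the separated molecules, that is 7.2 kcal/mol higher, in electronic energy in the gas phase.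

The remaining level has another functional and another basis set. With B3LYP-D3(BJ)/def2-SVP as the reference, M06-2X/6-311+G(d,p)//B3LYP-D3(BJ)/def2-SVP gives a barrier, counted from the separated molecules, that is 5.8 kcal/mol higher, in electronic energy in the gas phase.

That settles the shifts, and the barriers themselves come next, for the azide and the alkyne meeting at the saddle point. With the saddle point and the minima on both sides kept as optimised at B3LYP-D3(BJ)/def2-SVP, the barrier in electronic energy above the separated molecules in the gas phase comes to 14.4 kcal/mol at B3LYP-D3(BJ)/def2-SVP, 21.6 kcal/mol at B3LYP/def2-SVP and 20.2 kcal/mol at M06-2X/6-311+G(d,p).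

Now the other end of the step: where does the ring product `Cc1c(-c2ccoc2)nnn1S(C)(=O)=O` lie against the azide and the alkyne? The calculation arrives at a reaction energy that comes to -66.3 kcal/mol in electronic energy between the separate, relaxed molecules of the two sides at B3LYP-D3(BJ)/def2-SVP in the gas phase. Beside it stands a reaction energy that comes to -57.6 kcal/mol in electronic energy between the separate, relaxed molecules of the two sides at B3LYP/def2-SVP//B3LYP-D3(BJ)/def2-SVP in the gas phase. The list closes with a reaction energy that comes to -65.1 kcal/mol in electronic energy between the separate, relaxed molecules of the two sides at M06-2X/6-311+G(d,p)//B3LYP-D3(BJ)/def2-SVP in the gas phase.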